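What can be read off the structures as drawn? In `C[CH2:1][Br:7]` the reacting carbon C1 carries the bromine Br7, two hydrogens and one methyl group. The partner `[SH-:4]` is an anion of sulfur S4 with one hydrogen. On the product side stand `C[CH2:1][SH:4]` and `[Br-:7]`. The S4-C1 bond forms and the C1-Br7 bond breaks in the same step, and the formal negative charge passes from sulfur to bromine.

How high would one place the barrier from the structures alone? The forecaster pictured sulfur approaching C1 from the side opposite to bromine. It reasoned that a single methyl neighbour would hamper this approach only slightly. The forecaster argued that the medium should stabilise the localised charge of the sulfur anion more than the spread-out charge at the saddle point, which would push the barrier up.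

Which way would the reaction energy go? The forecaster judged the new bond to sulfur to be somewhat stronger than the bond to bromine that is given up. It thought that the charge would be better accommodated on bromide, and that the medium would level the difference between the two anions.

Which convention do the energies follow? For this text, what follows is electronic energy at ωB97M-V/def2-TZVP on geometries from B3LYP-D3(BJ)/ma-def2-SVP (with p functions on hydrogen) in a conductor-like polarizable continuum model of acetonitrile wherever nothing else is named, with each barrier counted from the separated molecules; the geometries were optimised in that medium too.

What is the climb on that scale? The saddle point stands for a barrier in electronic energy above the separated molecules at ωB97M-V/def2-TZVP//B3LYP-D3(BJ)/ma-def2-SVP (with p functions on hydrogen) in a conductor-like polarizable continuum model of acetonitrile that comes to 13.3 kcal/mol. On the height of the climb: the blind forecast of 20.0 kcal/mol for the barrier in electronic energy above the separated molecules at ωB97M-V/def2-TZVP//B3LYP-D3(BJ)/ma-def2-SVP (with p functions on hydrogen) in a conductor-like polarizable continuum model of acetonitrile lies 6.7 kcal/mol over the calculated value.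

Where do the products lie? The blind forecast of -15.0 kcal/mol for the reaction energy in electronic energy between the separate, relaxed molecules of the two sides at ωB97M-V/def2-TZVP//B3LYP-D3(BJ)/ma-def2-SVP (with p functions on hydrogen) in a conductor-like polarizable continuum model of acetonitrile lies 14.8 kcal/mol over the calculated value.

What do vibrations do to the number? With the zero-point term, going from electronic energy to electronic energy with zero-point energy at B3LYP-D3(BJ)/ma-def2-SVP (with p functions on hydrogen) in a conductor-like polarizable continuum model of acetonitrile moves the barrier, counted from the separated molecules, by 0.1 kcal/mol, which counts as about the same. For the thermal step beyond that, going from electronic energy to enthalpy at B3LYP-D3(BJ)/ma-def2-SVP (with p functions on hydrogen) in a conductor-like polarizable continuum model of acetonitrile moves the barrier, counted from the separated molecules, by 0.1 kcal/mol, which counts as about the same.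

The free energy of activation is the difference in free energy between the saddle point and its starting point, the quantity that enters a rate expression.

What is it here? In the harmonic treatment the calculation yields a barrier in free energy (harmonic, 1 atm) above the separated molecules at ωB97M-V/def2-TZVP//B3LYP-D3(BJ)/ma-def2-SVP (with p functions on hydrogen) in a conductor-like polarizable continuum model of acetonitrile that comes to 20.5 kcal/mol. Treating the low modes differently leads to a barrier in free energy (low modes after Grimme, 1 atm) above the separated molecules at ωB97M-V/def2-TZVP//B3LYP-D3(BJ)/ma-def2-SVP (with p functions on hydrogen) in a conductor-like polarizable continuum model of acetonitrile that comes to 20.8 kcal/mol.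

What does the standard state do? With the harmonic treatment one obtains a barrier in free energy (harmonic, 1 M) above the separated molecules at ωB97M-V/def2-TZVP//B3LYP-D3(BJ)/ma-def2-SVP (with p functions on hydrogen) in a conductor-like polarizable continuum model of acetonitrile that comes to 18.6 kcal/mol.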